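Here is what the forecaster had in front of it: two structures, the list of bonds that change, the level and the medium. Every number of the calculation stayed hidden from it. Now look at those structures with me. Partner A is `O=[C:7]=[C:5](Cl)Cl`, which bears C5 and C7, and partner B is `[O:8]=[CH:2]C1CCC1`, which bears C2 and O8. Two bonds form, C5-C2 and C7-O8, and the product is drawn with a four-membered ring. C5 carries the two chlorine atoms, and C2 carries the cyclobutyl group.

What would you reason from that? The forecaster reasoned that O8 would attack C7 as a nucleophile. It expected the two chlorine atoms on C5 to make C7 very electrophilic. It thought that C5-C2 would lag and form largely beyond the saddle point. How high would the climb be? The forecaster reasoned that charge separation would have to build up with neither catalyst nor solvent, and that this would give the step its barrier. And the shape? It expected C7-O8 to be fairly advanced at the transition state, while C5-C2 should stay long. The forecaster concluded that the transition state would be central, since one bond should be partly formed and the other barely begun.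

So what does the calculation say? It locates a saddle point with a single imaginary frequency of 141i cm-1. How high does that point lie? Before any height, one convention: energies are given in electronic energy at M06-2X/def2-TZVP//B3LYP-D3(BJ)/def2-SVP in the gas phase, unless something else is named, and a barrier is counted from the complex of the two partners. Begin with the price of reshaping the two molecules: the electronic distortion energy of partner B at B3LYP-D3(BJ)/def2-SVP in the gas phase, 5.9 kcal/mol, is smaller than that of partner A, 32.4 kcal/mol. Against it works an electronic interaction energy of -27.6 kcal/mol between the two distorted partners at the transition state at B3LYP-D3(BJ)/def2-SVP in the gas phase. The 32.4 kcal/mol of electronic energy to distort partner A, the 5.9 kcal/mol of electronic energy to distort partner B and the electronic interaction energy of -27.6 kcal/mol between them add up to the barrier of 10.7 kcal/mol in electronic energy above the separated molecules at B3LYP-D3(BJ)/def2-SVP in the gas phase. Next comes a barrier of 19.9 kcal/mol in electronic energy above the complex of the two partners at M06-2X/def2-TZVP//B3LYP-D3(BJ)/def2-SVP in the gas phase. The blind forecast of 26.0 kcal/mol for the barrier in electronic energy above the complex of the two partners at M06-2X/def2-TZVP//B3LYP-D3(BJ)/def2-SVP in the gas phase came out 6.1 kcal/mol too high.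

Now take the geometry of that saddle point, one forming bond at a time. The optimised structure has C7-O8 measuring 1.54 Å at the transition state. The forecast of 1.85 Å for C7-O8 came out 0.31 Å too long. For scale, the ring of the product has C7-O8 measuring 1.36 Å at the product end of the path. The other forming bond comes out with C5-C2 measuring 2.59 Å at the transition state. The forecast of 2.45 Å for C5-C2 came out 0.14 Å too short, which counts as a hit. Its counterpart in the ring is C5-C2 measuring 1.55 Å at the product end of the path.

Lengths are one measure, and electrons give you another. By bond order is meant the Wiberg bond order in the IAO basis, by charge the IAO charge, at B3LYP-D3(BJ)/def2-SVP. What do the two reacting bonds drawn double in the partners look like at the saddle point? There you find a bond order of 1.29 for C5-C7 at the transition state and a bond order of 1.38 for C2-O8. Has charge moved between the molecules? Partner A has taken up 0.23 e of charge at the transition state, and partner B has given up 0.23 e of charge at the transition state. And which motion carries the reaction across the saddle point? C5-C2 makes up 57% of the stretching of the two forming bonds in the imaginary mode, and C7-O8 makes up 43% of the stretching of the two forming bonds in the imaginary mode.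

How far has each forming bond come, then? The bond order of C5-C2 at the transition state, 0.23, is smaller than that of C7-O8, 0.68. C5-C2 has covered 24% of the way to its product bond order at the transition state, and C7-O8 has covered 64% of the way to its product bond order. C7-O8 is further along than C5-C2 at the transition state. On average the two forming bonds stand at 44% of their change in bond order at the transition state. The blind forecast that the transition state would be central holds: the saddle point is central.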